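Look at the reaction on the board, and read it from left to right: `C/[N+:3]([O-:4])=[CH:9]/C1CC1.C/[CH:2]=[CH:7]\C(F)(F)F>>C[N:3]1[O:4][C@@H:2](C)[C@@H:7](C(F)(F)F)[C@@H:9]1C1CC1`. Which bonds have to be made? C9-C7 forms and O4-C2 forms. And the double bonds as drawn? C9-N3 drops to a single bond, and C7-C2 drops to a single bond. In the product, N3, O4, C2, C7 and C9 make up a ring of five atoms. C2 carries a methyl group, C7 the trifluoromethyl group, C9 the cyclopropyl ring and N3 another methyl group.

The step drawn here, read from left to right, is a 1,3-dipolar cycloaddition of a nitrone to an alkene.

The saddle point of this step has the endo shape. That structure and the minima on both sides were optimised at B3LYP-D3(BJ)/def2-SVP in the gas phase. Every other level you meet here is a single point on those geometries. How high is the barrier at each level? How far does its number differ from one level to the next? You need the convention in place before any energy: energies are given in electronic energy at B3LYP-D3(BJ)/def2-SVP in the gas phase and a barrier is counted from the separated molecules, unless something else is named.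

What does each other level do to the barrier? Take the basis sets in turn. In electronic energy in the gas phase, the change from B3LYP-D3(BJ)/def2-SVP to B3LYP-D3(BJ)/6-31G(d)//B3LYP-D3(BJ)/def2-SVP moves the barrier, counted from the separated molecules, by 0.2 kcal/mol: the two values count as about the same. Next, in electronic energy in the gas phase, the change from B3LYP-D3(BJ)/def2-SVP to B3LYP-D3(BJ)/def2-TZVP//B3LYP-D3(BJ)/def2-SVP raises the barrier, counted from the separated molecules, by 7.9 kcal/mol. Two more levels remain. Going on, in electronic energy in the gas phase, the change from B3LYP-D3(BJ)/def2-SVP to B3LYP/6-31G(d)//B3LYP-D3(BJ)/def2-SVP raises the barrier, counted from the separated molecules, by 10.2 kcal/mol. And lastly, in electronic energy in the gas phase, the change from B3LYP-D3(BJ)/def2-SVP to M06-2X/6-311+G(d,p)//B3LYP-D3(BJ)/def2-SVP raises the barrier, counted from the separated molecules, by 4.6 kcal/mol.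

Now you want the barriers themselves, in the same order of levels. The calculation starts you with a 3.8 kcal/mol barrier in electronic energy above the separated molecules at B3LYP-D3(BJ)/def2-SVP in the gas phase. Next comes a 4.0 kcal/mol barrier in electronic energy above the separated molecules at B3LYP-D3(BJ)/6-31G(d)//B3LYP-D3(BJ)/def2-SVP in the gas phase. Then you have an 11.7 kcal/mol barrier in electronic energy above the separated molecules at B3LYP-D3(BJ)/def2-TZVP//B3LYP-D3(BJ)/def2-SVP in the gas phase. The same saddle point also carries a 14.0 kcal/mol barrier in electronic energy above the separated molecules at B3LYP/6-31G(d)//B3LYP-D3(BJ)/def2-SVP in the gas phase. The list of barriers ends with an 8.4 kcal/mol barrier in electronic energy above the separated molecules at M06-2X/6-311+G(d,p)//B3LYP-D3(BJ)/def2-SVP in the gas phase.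

What about the reaction energies? Going through the levels in that order, the calculation yields a -31.7 kcal/mol reaction energy in electronic energy between the separate, relaxed molecules of the two sides at B3LYP-D3(BJ)/def2-SVP in the gas phase. Then come a -32.7 kcal/mol reaction energy in electronic energy between the separate, relaxed molecules of the two sides at B3LYP-D3(BJ)/6-31G(d)//B3LYP-D3(BJ)/def2-SVP in the gas phase and a -21.7 kcal/mol reaction energy in electronic energy between the separate, relaxed molecules of the two sides at B3LYP-D3(BJ)/def2-TZVP//B3LYP-D3(BJ)/def2-SVP in the gas phase. The list ends with a -23.5 kcal/mol reaction energy in electronic energy between the separate, relaxed molecules of the two sides at B3LYP/6-31G(d)//B3LYP-D3(BJ)/def2-SVP in the gas phase and a -35.5 kcal/mol reaction energy in electronic energy between the separate, relaxed molecules of the two sides at M06-2X/6-311+G(d,p)//B3LYP-D3(BJ)/def2-SVP in the gas phase.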